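Which number do I quote when someone asks for the barrier of this step?

Several numbers can be correct for one saddle point, and we will go through them in turn. Start with the drawing: `CO[C@H:3]1[C:7](=O)[CH:5]=[C:9]1c1cccc([N+](=O)[O-])c1>>CO/[CH:3]=[C:9](\c1cccc([N+](=O)[O-])c1)[CH:5]=[C:7]=O`. The molecule on the left holds a four-membered ring. In that ring C3 carries the methoxy group, C7 carries the carbonyl oxygen, C9 carries the nitrophenyl ring, and C5 carries a hydrogen. Reading from left to right, C7-C3 breaks, C5-C9 drops to a single bond, C9-C3 rises to a double bond, and C7-C5 rises to a double bond.

The step drawn here, read from left to right, is an electrocyclic ring opening of a cyclobutenone to a vinylketene.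

The forecaster reasoned that the methoxy group on C3 should feed electron density into the breaking bond and lower the barrier. It reasoned that the nitrophenyl ring on C9 should stabilize the transition state somewhat through conjugation. The forecaster argued that the gain from opening the four-membered ring and the cost of forming a ketene should largely cancel, and that the step should be slightly uphill.

Now we can put energies on the step. What follows is electronic energy at ωB97M-V/def2-TZVP on geometries from B3LYP-D3(BJ)/def2-SVP in the gas phase wherever nothing else is named, with each barrier counted from the reactant at its lowest located minimum. The calculation gives a barrier of 25.1 kcal/mol in electronic energy above the reactant at its lowest located minimum at ωB97M-V/def2-TZVP//B3LYP-D3(BJ)/def2-SVP in the gas phase. The blind forecast of 26.0 kcal/mol for the barrier in electronic energy above the reactant at its lowest located minimum at ωB97M-V/def2-TZVP//B3LYP-D3(BJ)/def2-SVP in the gas phase was 0.9 kcal/mol too high, which counts as a hit.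

The minimum at the reactant end of the path is a starting point of its own, and from there the saddle point stands at a barrier of 24.9 kcal/mol in electronic energy above the minimum at the reactant end of the path at ωB97M-V/def2-TZVP//B3LYP-D3(BJ)/def2-SVP in the gas phase.

Next comes the method, with the structures held fixed. Keeping the structures of the saddle point and of the minima on both sides as B3LYP-D3(BJ)/def2-SVP gave them, the barrier in electronic energy above the reactant at its lowest located minimum in the gas phase is 21.2 kcal/mol at B3LYP-D3(BJ)/def2-SVP, 24.5 kcal/mol at M06-2X/6-311+G(d,p), 25.5 kcal/mol at ωB97X-D/6-311+G(d,p), 24.9 kcal/mol at ωB97X-D/def2-TZVP and 25.1 kcal/mol at ωB97M-V/def2-TZVP. Set against B3LYP-D3(BJ)/def2-SVP, M06-2X/6-311+G(d,p)//B3LYP-D3(BJ)/def2-SVP raises the barrier, counted from the reactant at its lowest located minimum, by 3.3 kcal/mol, both in electronic energy in the gas phase. Likewise, set against B3LYP-D3(BJ)/def2-SVP, ωB97X-D/6-311+G(d,p)//B3LYP-D3(BJ)/def2-SVP raises the barrier, counted from the reactant at its lowest located minimum, by 4.3 kcal/mol, both in electronic energy in the gas phase. Then, set against B3LYP-D3(BJ)/def2-SVP, ωB97X-D/def2-TZVP//B3LYP-D3(BJ)/def2-SVP raises the barrier, counted from the reactant at its lowest located minimum, by 3.7 kcal/mol, both in electronic energy in the gas phase.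

Two continuum solvents come last. Going from the gas phase to a conductor-like polarizable continuum model of acetonitrile at B3LYP-D3(BJ)/def2-SVP, in electronic energy, moves the barrier, counted from the reactant at its lowest located minimum, by 0.8 kcal/mol, which counts as about the same, and going from the gas phase to the SMD (solvation model based on density) continuum model of acetonitrile at B3LYP-D3(BJ)/def2-SVP, in electronic energy, raises the barrier, counted from the reactant at its lowest located minimum, by 1.1 kcal/mol. For the other solvent, going from the gas phase to a conductor-like polarizable continuum model of toluene at B3LYP-D3(BJ)/def2-SVP, in electronic energy, moves the barrier, counted from the reactant at its lowest located minimum, by 0.5 kcal/mol, which counts as about the same, and going from the gas phase to the SMD (solvation model based on density) continuum model of toluene at B3LYP-D3(BJ)/def2-SVP, in electronic energy, moves the barrier, counted from the reactant at its lowest located minimum, by 0.8 kcal/mol, which counts as about the same.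

So where does the step lead? The path ends with a reaction energy in electronic energy between the minima at the two ends of the path at ωB97M-V/def2-TZVP//B3LYP-D3(BJ)/def2-SVP in the gas phase that comes to -0.2 kcal/mol. Beside it stands a reaction energy in electronic energy between the minima at the two ends of the path at B3LYP-D3(BJ)/def2-SVP in the gas phase that comes to -2.8 kcal/mol. Then comes a reaction energy in electronic energy between the separate, relaxed molecules of the two sides at ωB97M-V/def2-TZVP//B3LYP-D3(BJ)/def2-SVP in the gas phase that comes to -0.1 kcal/mol. The blind forecast of 3.0 kcal/mol for the reaction energy in electronic energy between the separate, relaxed molecules of the two sides at ωB97M-V/def2-TZVP//B3LYP-D3(BJ)/def2-SVP in the gas phase was 3.1 kcal/mol too high.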